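Which bonds change when this ylide closes, and what sits on its reacting atoms?

Start with the groups on and next to the reacting atoms in `COC(=O)O[C:3](=[CH2:8])[CH-:4][N+:2](C)=[CH2:6]>>COC(=O)O[C:3]1=[CH:4][N:2](C)[CH2:6][CH2:8]1`. As drawn, from left to right, this step is a 1,5-electrocyclisation of a C-vinyl azomethine ylide. The reactant is an open chain of five atoms: C8, C3, C4, N2 and C6. Its two ends, C8 and C6, are methylene carbons. C3 bears a methyl carbonate group through an oxygen atom, C4 bears one hydrogen, and N2 bears a methyl group. Two double bonds are drawn in the chain, C3-C8 and N2-C6. N2 carries a formal positive charge and C4 a formal negative one.

The product carries no formal charge and holds a five-membered ring with one nitrogen in it. The one new bond is C6-C8, which joins the two methylene ends. No bond between atoms is gone from the drawing. C3-C8 drops to a single bond. N2-C6 drops to a single bond as well, and C4-C3 rises to a double bond. In the product N2 has three single bonds, to its methyl group, to C4 and to C6.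

By reaction energy is meant the difference between the reactant and the product, each at its lowest located minimum; electronic energies in the gas phase are used throughout; the two levels differ in how the energy is computed, not in the structures: the geometries are those of B3LYP-D3(BJ)/def2-SVP. At M06-2X/def2-TZVP this step's reaction energy is -39.5 kcal/mol; at ωB97M-V/def2-TZVP it is -43.0 kcal/mol; that is a shift of -3.5 kcal/mol. In this class, with 124 steps counted, the shift has a median of -3.5 kcal/mol, eight of ten from -4.4 kcal/mol to -2.1 kcal/mol; this step is among those counted and lies inside that span. With a further step of this class in hand, take 3.5 kcal/mol off its reaction energy at M06-2X/def2-TZVP to estimate the one at ωB97M-V/def2-TZVP, usually to within 1.4 kcal/mol, that span's farthest reach from its median; the margin is on the shift between the two levels alone, not on how accurate either level is. On this step -39.5 kcal/mol less 3.5 kcal/mol gives -43.0 kcal/mol, which is the value computed at ωB97M-V/def2-TZVP to the tenth.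

How often such an estimate holds was counted on some computed cases of the class; for further cases it may hold less often.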